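I start with the drawing. The step in front of me: `Fc1cc(F)cc(/[CH:3]=[CH:2]/[CH:9]=[CH:10]\[CH:11]=[CH:7]/[CH:1]=[CH2:6])c1>>Fc1cc(F)cc([C@@H:3]2[CH2:6]\[CH:1]=[CH:7]/[CH:11]=[CH:10]\[CH:9]=[CH:2]/2)c1`. C3 carries the difluorophenyl group, and that ring has its two fluorines meta to the chain. Next to C3 stands C2, an alkene carbon with one hydrogen. At the far end sits C6, a methylene end, bonded to C1. The chain runs from C3 through C2, C9, C10, C11, C7 and C1 to C6, with double bonds drawn at C2-C3, C10-C9, C7-C11 and C6-C1.

The two ends must meet. C6-C3 forms, and the ring closes. I count the ring of the product as drawn: eight members. C2-C3 drops to a single bond, as do C10-C9, C7-C11 and C6-C1. C9-C2 rises to a double bond, as do C11-C10 and C1-C7.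

The step drawn here, read from left to right, is an 8 pi electrocyclic ring closure of an octatetraene. The barrier is counted from the lowest conformer of the tetraene; the reactant end of the computed path is a coiled form of the chain that lies above that conformer, so a height counted from that end is smaller and is not the barrier of the reaction.

Now the energies. The saddle point and the minima on both sides were optimised at B3LYP-D3(BJ)/def2-SVP in the gas phase. Every other level is a single point on those geometries. How high is the barrier at each level? How far apart do the levels put it? And what becomes of the reaction energy? Unless something else is named, an energy here is an electronic energy at B3LYP-D3(BJ)/def2-SVP in the gas phase and a barrier is counted from the reactant at its lowest located minimum.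

I take the shifts one level at a time. With B3LYP-D3(BJ)/def2-SVP as the reference, PBE0-D3(BJ)/def2-TZVP//B3LYP-D3(BJ)/def2-SVP moves the barrier, counted from the reactant at its lowest located minimum, by no more than 0.1 kcal/mol, in electronic energy in the gas phase: the two values count as about the same. Next come the two levels that share one functional, one basis set after the other. With B3LYP-D3(BJ)/def2-SVP as the reference, ωB97X-D/def2-SVP//B3LYP-D3(BJ)/def2-SVP gives a barrier, counted from the reactant at its lowest located minimum, that is 1.1 kcal/mol higher, in electronic energy in the gas phase. Now the other basis set. With B3LYP-D3(BJ)/def2-SVP as the reference, ωB97X-D/6-311+G(d,p)//B3LYP-D3(BJ)/def2-SVP gives a barrier, counted from the reactant at its lowest located minimum, that is 1.8 kcal/mol higher, in electronic energy in the gas phase.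

Now the barriers themselves, in the same order. The reference level gives a barrier of 12.6 kcal/mol at B3LYP-D3(BJ)/def2-SVP in the gas phase, in electronic energy, above the reactant at its lowest located minimum. The climb then comes out as a barrier of 12.7 kcal/mol at PBE0-D3(BJ)/def2-TZVP//B3LYP-D3(BJ)/def2-SVP in the gas phase, in electronic energy, above the reactant at its lowest located minimum. The calculation continues with a barrier of 13.7 kcal/mol at ωB97X-D/def2-SVP//B3LYP-D3(BJ)/def2-SVP in the gas phase, in electronic energy, above the reactant at its lowest located minimum. I close the list with a barrier of 14.4 kcal/mol at ωB97X-D/6-311+G(d,p)//B3LYP-D3(BJ)/def2-SVP in the gas phase, in electronic energy, above the reactant at its lowest located minimum.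

Last, I set the closed ring against the open chain, level by level. I begin with a reaction energy of -5.5 kcal/mol at B3LYP-D3(BJ)/def2-SVP in the gas phase, in electronic energy, between the reactant and the product, each at its lowest located minimum. Next stands a reaction energy of -8.2 kcal/mol at PBE0-D3(BJ)/def2-TZVP//B3LYP-D3(BJ)/def2-SVP in the gas phase, in electronic energy, between the reactant and the product, each at its lowest located minimum. The third entry is a reaction energy of -13.7 kcal/mol at ωB97X-D/def2-SVP//B3LYP-D3(BJ)/def2-SVP in the gas phase, in electronic energy, between the reactant and the product, each at its lowest located minimum. The fourth is a reaction energy of -11.8 kcal/mol at ωB97X-D/6-311+G(d,p)//B3LYP-D3(BJ)/def2-SVP in the gas phase, in electronic energy, between the reactant and the product, each at its lowest located minimum.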